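Start with the frontier orbitals, and let me name their owners in the same breath: partner A is `[CH:7]#[C:1]C(C)(C)OCC`, which bears C1 and C7, and partner B is `C[S:5][OH:2]`, which bears O2, H2 and S5. Partner A brings the HOMO of partner A at -7.1 eV at B3LYP-D3(BJ)/def2-SVP and the LUMO of partner A at 0.8 eV at B3LYP-D3(BJ)/def2-SVP. Partner B brings the HOMO of partner B at -6.1 eV at B3LYP-D3(BJ)/def2-SVP and the LUMO of partner B at -0.1 eV at B3LYP-D3(BJ)/def2-SVP. Which partner gives electrons? Pair the frontier orbitals across: the gap from the HOMO of partner A to the LUMO of partner B at B3LYP-D3(BJ)/def2-SVP, 7.0 eV, and the gap from the HOMO of partner B to the LUMO of partner A at B3LYP-D3(BJ)/def2-SVP, 6.9 eV, are about the same.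

Now write the step out in full: `CCOC(C)(C)[C:1]#[CH:7].C[S:5][OH:2]>>CCOC(C)(C)/[CH:1]=[CH:7]/[S@@:5](C)=[O:2]`. The step drawn here, read from left to right, is a syn addition of a sulfenic acid to an alkyne over five centres, giving the vinyl sulfoxide. Read the drawing with me. C1 is the alkyne carbon that carries the quaternary carbon with its two methyl groups and its ethoxy group. C7 is the terminal alkyne carbon, with a hydrogen of its own. In partner B, S5 carries a methyl group and O2, and O2 carries H2. Two bonds form, C1-H2 and C7-S5, and one breaks, O2-H2. The triple bond C1-C7 becomes a double bond in the product, and so does the single bond O2-S5.

Is there an intermediate on the way? The path runs in one stage, and the saddle point has a single imaginary frequency of 908i cm-1. What moves in that mode? C1-H2 makes up 56% of the stretching of the three forming and breaking bonds in the imaginary mode, and O2-H2 makes up 43% of the stretching of the three forming and breaking bonds in the imaginary mode.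

How long are the bonds at that point? The optimised structure has C1-H2 at 1.46 Å and C7-S5 at 2.33 Å and O2-H2 at 1.16 Å at the transition state. Set against that, the ends of the path have O2-H2 measuring 0.98 Å at the reactant end of the path, C1-H2 measuring 1.10 Å at the product end of the path and C7-S5 measuring 1.81 Å.

How far has each bond come? You need a yardstick here: by bond order is meant the Wiberg bond order in the IAO basis, by charge the IAO charge, at B3LYP-D3(BJ)/def2-SVP. C1-H2 has covered 38% of the way to its product bond order at the transition state. C7-S5 has covered 48% of the way to its product bond order, and O2-H2 has covered 33% of the way to its product bond order. At the transition state, C7-S5 is further along than O2-H2. The three forming and breaking bonds have made 40% of their change in bond order on average at the transition state, and this is an early transition state.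

Back to the electrons: what happens to the charge on sulfur? You see S5 with a charge of 0.31 e at the reactant end of the path and S5 with a charge of 0.64 e at the transition state. And on the carbon that receives the hydrogen? You see C1 with a charge of -0.05 e at the reactant end of the path and C1 with a charge of -0.19 e at the transition state.

How high is the pass? Fix the convention now: the setting, unless another is named: free energy (low modes after Grimme, 1 M), PBE0-D3(BJ)/def2-TZVP//B3LYP-D3(BJ)/def2-SVP, the gas phase, with a barrier measured from the complex of the two partners. The calculation gives a barrier that comes to 12.9 kcal/mol above the complex of the two partners, in free energy (low modes after Grimme, 1 M) at PBE0-D3(BJ)/def2-TZVP//B3LYP-D3(BJ)/def2-SVP in the gas phase.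

What does it cost to bend each partner into shape, and what comes back? The 17.5 kcal/mol of electronic energy to distort partner A, the 18.5 kcal/mol of electronic energy to distort partner B and the electronic interaction energy of -29.1 kcal/mol between them add up to the barrier of 6.9 kcal/mol in electronic energy above the separated molecules at B3LYP-D3(BJ)/def2-SVP in the gas phase.

Where does the step end? Next comes a -26.7 kcal/mol reaction energy between the minima at the two ends of the path, in free energy (low modes after Grimme, 1 M) at PBE0-D3(BJ)/def2-TZVP//B3LYP-D3(BJ)/def2-SVP in the gas phase. For steps of this kind the more reliable ωB97M-V/def2-TZVP puts the barrier above the complex of the two partners about 7 kcal/mol higher than PBE0-D3(BJ)/def2-TZVP does. For steps of this kind ωB97M-V/def2-TZVP puts the reaction energy about 6 kcal/mol higher than PBE0-D3(BJ)/def2-TZVP does, which would make it about -21 kcal/mol in free energy for this step.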